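Two bonds have to be made in `Fc1ccccc1[C:3]([CH:8]=[C:6]=[O:4])=[O:7].C[C:10]#[CH:1]>>C[c:10]1[c:6](=[O:4])[cH:8][c:3](-c2ccccc2F)[o:7][cH:1]1`: O7-C1 and C6-C10. As drawn, no pair of bonded atoms comes apart; the other changes are changes of bond type between atoms that stay joined.

O7 is the carbonyl oxygen on C3, and C3 also carries the benzene ring, whose fluorine sits on the ring carbon next to the one joined to C3. C8 bears one hydrogen and links C3 to C6, and C6 is the ketene carbon that holds O4. In `[CH:1]#[C:10]C`, C1 is the terminal carbon of the triple bond, with its hydrogen, and C10 is the carbon that bears the methyl group.

Closing the two new bonds links the atoms into a ring that runs O7, C3, C8, C6, C10, C1 and back to O7. The drawn molecule `C[c:10]1[cH:1][o:7][c:3](-c2ccccc2F)[cH:8][c:6]1=[O:4]` has a six-membered ring with one oxygen in it. On the way to that drawing, O7-C3 drops to a single bond, C3-C8 rises to a double bond, C8-C6 drops to a single bond and C1-C10 drops from a triple to a double bond. The methyl group stays on C10, which now stands beside C6, and C1 now stands beside O7.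

As drawn, from left to right, this step is a [4+2] cycloaddition of an alpha-oxoketene with an alkyne to a 4H-pyran-4-one.

Following the path calls for a convention on energies and on bonds. Unless something else is named, an energy here is an electronic energy at B3LYP-D3(BJ)/def2-SVP in the gas phase, and a barrier is counted from the complex of the two partners. By bond order is meant the Wiberg bond order in the IAO basis.

Two pairs of atoms are the ones to watch, O7 with C1 and C6 with C10. At 2% of the stretch of the path in which the bonds change the electronic energy at B3LYP-D3(BJ)/def2-SVP in the gas phase is 14.0 kcal/mol above the complex of the two partners, with O7-C1 at 2.39 Å (bond order 0.05), C6-C10 at 2.52 Å (0.08).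

The saddle point is the next thing to place. Where on the path does the transition state lie? The transition state comes at 34% of the stretch of the path in which the bonds change.

How high does the path stand at that saddle point? The calculation finds a barrier in electronic energy above the complex of the two partners at B3LYP-D3(BJ)/def2-SVP in the gas phase that comes to 22.1 kcal/mol. Beside it stands a barrier in electronic energy above the complex of the two partners at ωB97M-V/def2-TZVP//B3LYP-D3(BJ)/def2-SVP in the gas phase that comes to 28.4 kcal/mol.

How far have the two forming bonds come at the transition state? The two forming bonds have made 25% of their change in bond order at the transition state, on average: by that measure (under 40% early, over 60% late) it is early; where it lies on the way, in per cent of the stretch, is another measure. The path runs in one stage.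

Now look again at O7-C1 and C6-C10, the two bonds that close the ring. At 99% of the stretch of the path in which the bonds change the electronic energy at B3LYP-D3(BJ)/def2-SVP in the gas phase is 34.0 kcal/mol below the complex of the two partners, with O7-C1 at 1.46 Å (bond order 1.00), C6-C10 at 1.50 Å (1.00). At 99% of that stretch the path is not yet at its end: the energy there lies 22.7 kcal/mol above the minimum at the product end of the path. The step as a whole has a reaction energy in electronic energy between the minima at the two ends of the path at B3LYP-D3(BJ)/def2-SVP in the gas phase that comes to -56.7 kcal/mol.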